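How high is the barrier when this sulfonyl pyrrole adds butanal across its ring, and does it differ between the exo and endo paths?

Let us start with what the drawings show. The first partner is `CS(=O)(=O)n1[cH:4][cH:9][cH:5][cH:7]1`, a ring of five atoms whose nitrogen carries a methylsulfonyl group. The two ring neighbours of that nitrogen are C4 and C7, each with one hydrogen. C9 is joined to C4, C5 is joined to C7, and C9 and C5 are joined to each other. The second partner is `CCC[CH:8]=[O:1]`, where C8 carries a propyl group and one hydrogen and is doubly bonded to O1.

Now join them as drawn: `CS(=O)(=O)n1[cH:4][cH:9][cH:5][cH:7]1.CCC[CH:8]=[O:1]>>CCC[C@H:8]1[C@H:4]2N(S(C)(=O)=O)[C@H:7]([CH:5]=[CH:9]2)[O:1]1`. Two bonds form in the same step, C4-C8 and C7-O1. C9-C5 rises to a double bond, C4-C9 and C5-C7 drop to a single bond, and C8-O1 drops to a single bond. The nitrogen stays attached to both C4 and C7, and it bridges the new ring system.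

So where is the fork? Both paths make these same bonds. They go by two names, exo and endo, with the propyl group on C8 as the reference group. On each path the reacting atoms form a ring of six atoms at the transition state. The exo path ends in `CCC[C@@H:8]1[O:1][C@H:7]2[CH:5]=[CH:9][C@@H:4]1N2S(C)(=O)=O` and the endo path in `CCC[C@H:8]1[O:1][C@H:7]2[CH:5]=[CH:9][C@@H:4]1N2S(C)(=O)=O`, two products that differ in the configuration at C8.

What might one foresee from the structures alone? The forecaster reasoned that a propyl group carried no pi system to attract it towards the diene. It pictured the endo chain tucked close to the hydrogens on C5 and C9. It pictured the exo chain turned outward, with only the small aldehyde hydrogen facing the diene. The forecaster expected that the exo path would have the lower barrier. The forecaster judged that the gap would stay small for a propyl group of this size.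

Energies are given in electronic energy at ωB97M-V/def2-TZVP//B3LYP-D3(BJ)/def2-SVP in the gas phase and a barrier is counted from the separated molecules, unless something else is named. Take the two barriers first. The blind forecast that the exo path would have the lower barrier does not hold: the barrier in electronic energy above the separated molecules at ωB97M-V/def2-TZVP//B3LYP-D3(BJ)/def2-SVP in the gas phase on the exo path, 31.6 kcal/mol, is higher than that on the endo path, 28.2 kcal/mol. Now the size of the gap: the blind forecast of 1.5 kcal/mol for the gap by which the exo path would lie below the other, both barriers taken in electronic energy above the separated molecules at ωB97M-V/def2-TZVP//B3LYP-D3(BJ)/def2-SVP in the gas phase, came out 4.9 kcal/mol too large. In the calculation, the barrier in electronic energy above the separated molecules at ωB97M-V/def2-TZVP//B3LYP-D3(BJ)/def2-SVP in the gas phase of the exo path lies 3.4 kcal/mol above that of the endo path, and the endo path is favoured over the exo path, of the paths computed.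

What about the two products? The reaction energy in electronic energy between the separate, relaxed molecules of the two sides at ωB97M-V/def2-TZVP//B3LYP-D3(BJ)/def2-SVP in the gas phase on the endo path, 8.2 kcal/mol, and that on the exo path, 8.5 kcal/mol, are about the same.

And what do the two transition states look like? The bond orders are of Wiberg's kind, in the IAO basis, at B3LYP-D3(BJ)/def2-SVP. The transition state is central in both paths. Of the two forming bonds, at the exo transition state, C4-C8 is further along than C7-O1, and at the endo transition state, C4-C8 is further along than C7-O1. The two paths are about the same in the mean share of their change in bond order that the two forming bonds have made, the share of its change in bond order that C4-C8 has made, the share of its change in bond order that C7-O1 has made and the synchronicity, all at the transition state.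

Look also at a second pair of barriers for the same two transition states: the barrier in electronic energy above the separated molecules at B3LYP-D3(BJ)/def2-SVP in the gas phase on the exo path, 28.7 kcal/mol, is higher than that on the endo path, 26.2 kcal/mol.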